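`COCC[CH2:9][N+:5]#[C-:2]`

Look at the left-hand structure first. C9 is a plain methylene carbon. It carries N5, the atom with the formal plus charge, and N5 is triply bonded to C2, the end carbon with the formal minus charge. Beyond C9 run two further methylene groups and then a methoxy group. On the right-hand side C2 carries the chain, and N5 is the free end of the triple bond. The C9-C2 bond forms, the C9-N5 bond breaks, and neither formal charge remains. In full: `COCC[CH2:9][N+:5]#[C-:2]>>COCC[CH2:9][C:2]#[N:5]`.

The step drawn here, read from left to right, is a rearrangement of an isocyanide to a nitrile.

From these structures the forecaster reasoned that C9 had no adjacent pi system or lone pair to help it across. The forecaster judged the ether oxygen too distant to have any meaningful influence. The forecaster concluded that the barrier should be that of a plain primary alkyl group moving on its sigma framework alone. On the overall energy the forecaster reasoned that the charge separation would be erased in the product. It expected the new C9-C2 bond to be stronger than the C9-N5 bond given up. It thought the nitrile triple bond would be a conventional one, and it expected an exothermic step.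

To put figures on all this, the level is ωB97M-V/def2-TZVP//B3LYP-D3(BJ)/def2-SVP in the gas phase and the energies are given in electronic energy, unless something else is named; a barrier is counted from the reactant at its lowest located minimum. The step has to clear a barrier of 40.9 kcal/mol in electronic energy above the reactant at its lowest located minimum at ωB97M-V/def2-TZVP//B3LYP-D3(BJ)/def2-SVP in the gas phase. As for the height of that climb, the blind forecast of 38.0 kcal/mol for the barrier in electronic energy above the reactant at its lowest located minimum at ωB97M-V/def2-TZVP//B3LYP-D3(BJ)/def2-SVP in the gas phase was 2.9 kcal/mol too low. The whole step comes with a reaction energy of -20.5 kcal/mol in electronic energy between the separate, relaxed molecules of the two sides at ωB97M-V/def2-TZVP//B3LYP-D3(BJ)/def2-SVP in the gas phase. The blind forecast of -23.0 kcal/mol for the reaction energy in electronic energy between the separate, relaxed molecules of the two sides at ωB97M-V/def2-TZVP//B3LYP-D3(BJ)/def2-SVP in the gas phase was 2.5 kcal/mol too low.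

Back at the saddle point, a chemist planning a reaction wants more than a bare electronic energy, and the kinds of energy are worth walking through one at a time. Zero-point vibration comes in next, giving a barrier of 38.9 kcal/mol in electronic energy with zero-point energy above the reactant at its lowest located minimum at ωB97M-V/def2-TZVP//B3LYP-D3(BJ)/def2-SVP in the gas phase. The enthalpy of activation is the heat content of the saddle point over that of the reactant: electronic energy plus vibrational and thermal energy and the pressure-volume term. In enthalpy terms the step needs a barrier of 38.9 kcal/mol in enthalpy above the reactant at its lowest located minimum at ωB97M-V/def2-TZVP//B3LYP-D3(BJ)/def2-SVP in the gas phase. Next the calculation has a barrier of 38.6 kcal/mol in free energy (harmonic, 1 atm) above the reactant at its lowest located minimum at ωB97M-V/def2-TZVP//B3LYP-D3(BJ)/def2-SVP in the gas phase. Going from electronic energy to free energy (harmonic, 1 atm) at B3LYP-D3(BJ)/def2-SVP in the gas phase lowers the barrier, counted from the reactant at its lowest located minimum, by 2.2 kcal/mol. The low modes get their own treatment in the next figure, a barrier of 38.7 kcal/mol in free energy (low modes after Grimme, 1 atm) above the reactant at its lowest located minimum at ωB97M-V/def2-TZVP//B3LYP-D3(BJ)/def2-SVP in the gas phase. The standard state is the final item, and the calculation has a barrier of 38.6 kcal/mol in free energy (harmonic, 1 M) above the reactant at its lowest located minimum at ωB97M-V/def2-TZVP//B3LYP-D3(BJ)/def2-SVP in the gas phase alongside a barrier of 38.7 kcal/mol in free energy (low modes after Grimme, 1 M) above the reactant at its lowest located minimum at ωB97M-V/def2-TZVP//B3LYP-D3(BJ)/def2-SVP in the gas phase.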